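`CS[C:6](=[S:4])[O:8][CH2:1][CH2:5]CC#N>>CS[C:6]([SH:4])=[O:8].N#CC[CH:5]=[CH2:1]`

`CS[C:6](=[S:4])[O:8][CH2:1][CH2:5]C1CCC1>>CS[C:6]([SH:4])=[O:8].C1CC([CH:5]=[CH2:1])C1`

The two reactions shown share their class: either one, taken from left to right as drawn, is a Chugaev elimination.

The cyanomethyl member and the cyclobutyl member start from the same reacting end: a xanthate, with a methylthio group and a doubly bonded S4 on C6, and O8 joining C6 to the methylene carbon C1. C1 is bonded to C5, which carries H5. On the right-hand side, each member has two molecules. One is a small molecule holding C6, O8, S4 and H5, the same in both members; the other is a terminal alkene. The bond changes are also the same in both members. H5-S4 forms. H5-C5 and C1-O8 break. C5-C1 rises to a double bond, O8-C6 rises to a double bond, and C6-S4 drops to a single bond. The one group that differs sits directly on C5, an atom whose bonds change, on both sides of each reaction. In the cyanomethyl member, it is a methylene carbon bearing a cyano group, which puts the cyano group one carbon away from C5. In the cyclobutyl member, it is a four-membered carbon ring, bonded to C5 through one ring carbon. On the right-hand side, the group stands on an alkene carbon, next to the methylene end C1.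

Both reaction energies are defined alike: the difference between the separate, relaxed molecules of the two sides, with the left-hand side subtracted; the reaction energies compared come from the single level B3LYP-D3(BJ)/def2-SVP, for the gas phase; reactants and products keep the structures optimised at B3LYP-D3(BJ)/def2-SVP, where their harmonic frequencies are computed as well; lower means further towards the negative; at 1.0 kcal/mol or less apart, two reaction energies are too close to call; free energy is meant at 298.15 K, with each molecule as an ideal gas at 1 atm; one molecule ends as two in both reactions: translation and rotation are gained at the cost of vibration, a gain of entropy that the free energy counts and the electronic energy does not.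

In electronic energy the reaction energy of the cyanomethyl member is 16.0 kcal/mol and that of the cyclobutyl member 14.6 kcal/mol; the two differ by 1.4 kcal/mol, with the cyclobutyl member the lower.

For the reaction energy in free energy the calculation returns -2.4 kcal/mol for the cyanomethyl member and -3.5 kcal/mol for the cyclobutyl member; the difference comes to 1.1 kcal/mol, and the lower value belongs to the cyclobutyl member.

The cyclobutyl member's reaction energy less the cyanomethyl member's equals the energy of an exchange on paper, in which the cyclobutyl member's reaction runs forwards and the cyanomethyl member's backwards.

The step from electronic energy to free energy changes the reaction energy of the cyanomethyl member by -18.4 kcal/mol and that of the cyclobutyl member by -18.1 kcal/mol; the difference between the two changes by 0.3 kcal/mol, from -1.4 kcal/mol to -1.1 kcal/mol.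

For this class the count runs over 124 pairs, which draw on 141 reactions: a pair's difference changes by a median of 0.6 kcal/mol, against 18.4 kcal/mol for a reaction energy alone, both as sizes; in eight pairs out of ten the change is 1.0 kcal/mol or less; a lower member can be named in electronic energy in 96 pairs: in free energy the same member is lower in 85, the other in none, and the call is too close in 11; this pair was itself counted for the class.

For one more pair from the class, the difference in electronic energy is kept as the estimate in free energy, with 1.0 kcal/mol either way covering eight cases out of ten; the lower member stays the lower in 85 of 96 pairs that can be ranked; one reaction energy alone shifts by 18.4 kcal/mol in the median, at least double the 0.6 kcal/mol of a difference; whether the harmonic treatment is right in itself, these counts do not say.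

The rule, applied to this pair, misses by 0.3 kcal/mol, within the 1.0 kcal/mol allowed; and the cyclobutyl member keeps the lower reaction energy from electronic energy to free energy.

How often such an estimate holds was counted on some computed cases of the class; for further cases it may hold less often.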